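One group is different, and that is all. The hydrogen member, `C/[N:4]=[C:9](\C)[O:7][c:6]1ccccc1`, has a hydrogen on the ring carbon across from C6. The cyclopropyl member, `C/[N:4]=[C:9](\C)[O:7][c:6]1ccc(C2CC2)cc1`, has a cyclopropyl group on that carbon. Everything else is shared: a methyl group on N4, a methyl group on C9, and O7 linking C9 to the ring at C6.

Now I place the change against the reaction. The ring moves from O7 to N4. C6-N4 forms and C6-O7 breaks. O7-C9 rises to a double bond and C9-N4 drops to a single bond. The reacting atoms are C6, N4, O7 and C9. The new group stands on none of these. It stands on no neighbour of C6 either. Two ring carbons separate it from C6 on each side. The change sits further off, at the opposite end of the ring.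

That leaves me with four questions. Does a group at that spot move the barrier? Does it move the lengths of the two bonds at C6? Does it move the charges on the reacting atoms? Does it move the energy at the end of the step?

I take the barrier first. What follows is electronic energy at ωB97M-V/def2-TZVP on geometries from B3LYP-D3(BJ)/def2-SVP in the gas phase wherever nothing else is named, with each barrier counted from the reactant at its lowest located minimum. In the calculation, from the hydrogen member to the cyclopropyl member the barrier in electronic energy above the reactant at its lowest located minimum at ωB97M-V/def2-TZVP//B3LYP-D3(BJ)/def2-SVP in the gas phase goes up by 1.1 kcal/mol, from 41.1 kcal/mol to 42.2 kcal/mol.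

I now turn to the two transition states and read them bond by bond. The group stands across from C6. The bond to ask about is C6-N4, the new one. How long is it in each member? Then C6-O7, the one being lost: how long is that? Then the charges: what sits on C6, on O7 and on N4? By bond order is meant the Wiberg bond order in the IAO basis, by charge the IAO charge, at B3LYP-D3(BJ)/def2-SVP. Setting the two saddle points side by side, the two members are about the same in the C6-N4 distance, the C6-O7 distance, the charge on C6, the charge on O7 and the charge on N4, all at the transition state.

Where does each saddle point stand between reactant and product? The transition state is central in both members.

That leaves the end of the step. In each product C9 is double-bonded to O7, and N4 carries its methyl group, C9 and C6. The drawn products are `CC(=O)N(C)c1ccccc1` and `CC(=O)N(C)c1ccc(C2CC2)cc1`. For these two ends, the reaction energy in electronic energy between the separate, relaxed molecules of the two sides at ωB97M-V/def2-TZVP//B3LYP-D3(BJ)/def2-SVP in the gas phase for the cyclopropyl member, -17.9 kcal/mol, is higher than that for the hydrogen member, -20.1 kcal/mol.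

I return to the barrier. The barrier in electronic energy above the reactant at its lowest located minimum at B3LYP-D3(BJ)/def2-SVP in the gas phase for the hydrogen member, 40.8 kcal/mol, and that for the cyclopropyl member, 41.7 kcal/mol, are about the same.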